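Which bonds have to be made and broken between the labelled atoms of `C=CC[N+:9](=[CH2:1])[O-:3].COC(=O)O[CH:6]=[CH2:5]>>C=CC[N:9]1[CH2:1][CH2:5][C@H:6](OC(=O)OC)[O:3]1`? As drawn, from left to right, this step is a 1,3-dipolar cycloaddition of a nitrone to an alkene. Two bonds have to be made: C1-C5 forms, joining the two methylene ends, and O3-C6 forms, joining the negatively charged oxygen to the substituted alkene carbon. And what has to give way? C1-N9 drops to a single bond, and C5-C6 drops to a single bond; no pair of atoms comes apart in the drawing. Now look at what sits on those atoms. In the nitrone, N9 carries the formal positive charge and an allyl group, O3 carries the formal negative charge, and C1 is a methylene end. In the alkene, a vinyl carbonate, C5 is the methylene end, while C6 holds one hydrogen and the methoxycarbonyloxy group. What is new in the product? You get a five-membered ring of N9, C1, C5, C6 and O3; N9 is neutral, and C6 is a stereocentre bearing both O3 and the carbonate oxygen. At the saddle point the five reacting atoms form a ring, and the arrangement there is endo, with methoxycarbonyloxy as the reference group.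

Measured from the separated molecules, the two barriers share one level, B3LYP-D3(BJ)/def2-SVP, which also gave geometries and harmonic frequencies; each gas counts as ideal, 1 atm, 298.15 K; in this class two molecules meet at the saddle point. A free energy of activation holds more than the electronic barrier: the changes in zero-point energy and thermal enthalpy, and the entropy change times minus the temperature. In free energy the barrier of this step reads 22.5 kcal/mol, in electronic energy 7.5 kcal/mol: they differ by the correction, +15.0 kcal/mol. +13.9 kcal/mol is the entropy term by itself: where two molecules moved and turned freely, one unit does so at the saddle point, and the rest has become vibration. 318 of this class's steps give a median correction of +14.6 kcal/mol; their middle four fifths span +13.6 kcal/mol to +15.5 kcal/mol; the step told here lies inside that range. On a further step of the class add 14.6 kcal/mol to the electronic barrier and keep a margin of 1.0 kcal/mol: that held in at least four of five counted steps. For this step the sum is 22.1 kcal/mol, the computed barrier 22.5 kcal/mol: a gap of 0.4 kcal/mol, inside the margin. On the same geometries the more reliable ωB97M-V/def2-TZVP gives this step an electronic barrier of 14.8 kcal/mol.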